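A: How high is the barrier in this step?

B: Take the drawing first, a ketone and an iridium hydride complex: `CC1=N[C@@]1(/N=N/c1cccc(Br)c1)[C:6](C)=[O:2].[IrH+:5]<-1<-2<-3<-4<-5(<-[c]6(C)[c]4(C)[c]3(C)[c-]1([c]62C)C)[N:3](S(=O)(=O)c1ccc(C)cc1)CC[NH2:4]5>>CC1=N[C@@]1(/N=N/c1cccc(Br)c1)[C@@H:6](C)[OH:2].[Ir+:5]<-1<-2<-3<-45(<-[c]6([c]4([c-]3([c]1([c]26C)C)C)C)C)[NH:4]CC[N:3]5S(c1ccc(C)cc1)(=O)=O`. Behind the energies and geometries stands OrbMol v2 (a neural network potential).

A: What sits on the metal?

B: In the starting complex Ir5 bears pentamethylcyclopentadienyl and a tosylated ethylenediamine. Ir5 also carries the hydride H5, and N4 carries H4. The charges drawn on the metal and on its ring cancel, and the complex is neutral. The two drawn molecules lie together as one complex at the start and at the end.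

A: What happens to H5 and H4?

B: In kind, the step is a transfer of two hydrogens, one from iridium and one from nitrogen, to a carbonyl group. As drawn, C6-H5 and O2-H4 form, and Ir5-H5 and N4-H4 break. This is one step of the cycle, from a complex treated as already formed. In the ketone, C6 is bonded to O2 and carries a methyl group.

A: The forecaster was given the drawing, the kind of step, the method and a note on the starting form, but no number. The forecaster took metal, nitrogen and carbonyl to act in one concerted, asynchronous step, with hydride H5 moving slightly ahead of proton H4. It judged that the electron-rich methylated ring made the hydride strongly donating, while the sulfonyl group on N3 made H4 more acidic and let that nitrogen support the electron-poor metal left behind. It saw the ketone as activated by the azo group and the strained three-membered ring on its quaternary alpha carbon, which lowered the carbonyl acceptor orbital. It allowed some steric contact, but a hydrogen bond from H4 to O2 probably already stood in the starting minimum, and it settled on a small barrier. It expected the same activation to place the saddle point early to middling, with H5 still fairly near Ir5 and the new carbon-hydrogen distance still long. It argued that the new bonds offset the lost metal hydride, leaving the step mildly downhill.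

B: What is the barrier, then?

A: OrbMol v2 aims to copy ωB97M-V/def2-TZVPD, and a small network trained at this level on similar steps corrected the electronic energies. Zero-point energy is left out of the electronic energies, while a hydrogen moves in this step. The zero is the starting minimum, in gas-phase electronic energy. This step has a 19.3 kcal/mol barrier. The barrier starts from a single conformer and arrangement of the partners, and a lower one may exist. The guess for the barrier, 7.0 kcal/mol, lay 12.3 kcal/mol too low. The end lies 2.8 kcal/mol above the start, and that leaves 16.5 kcal/mol for the reverse step. On end minus start the forecaster offered -4.0 kcal/mol, which is 6.8 kcal/mol too low.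

B: What does the top of the barrier look like?

A: The hydride still bridges metal and carbon at the saddle point, nearer to carbon, while the proton is on the move. Ir5-H5 is 1.60 Å in the starting form and 1.92 Å at the top of the barrier. The guess for Ir5-H5 in the transition state, 1.72 Å, proved 0.20 Å too short. C6-H5 passes from 1.23 Å at the top of the barrier to 1.10 Å in the final form. On C6-H5 in the transition state the forecaster offered 1.62 Å, which is 0.39 Å too long. The angle Ir5-H5-C6 measures 155° at the top of the barrier. In the starting form N4-H4 is 1.02 Å, at the top of the barrier 1.13 Å. The angle N4-H4-O2 is 163° at the top of the barrier. No length is given for O2-H4 in the transition state, where the method is less sure. In the final form O2-H4 is 0.98 Å. O2-C6 goes from 1.22 Å through 1.32 Å at the top of the barrier to 1.42 Å. Ir5-N4 stands at 2.11 Å at the top of the barrier, against 2.15 Å in the starting form and 1.99 Å in the final form. Ir5-N3 is 2.13 Å in the starting form, 2.08 Å at the top of the barrier and 2.01 Å in the final form.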